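The isopropyl member: `CC(C)[C:3]1=[CH:1][CH2:2][S:4](=O)(=O)[CH2:7][CH:8]=[CH:5]1>>CC(C)/[C:3]([CH:1]=[CH2:2])=[CH:5]/[CH:8]=[CH2:7].O=[S:4]=O`

The 3-cyanophenyl member: `N#Cc1cccc([C:3]2=[CH:1][CH2:2][S:4](=O)(=O)[CH2:7][CH:8]=[CH:5]2)c1>>N#Cc1cccc(/[C:3]([CH:1]=[CH2:2])=[CH:5]/[CH:8]=[CH2:7])c1.O=[S:4]=O`

As drawn, from left to right, either reaction is a cheletropic loss of sulfur dioxide from a 2,7-dihydrothiepine 1,1-dioxide to a hexa-1,3,5-triene whose middle double bond is cis along the chain.

Everything around the sulfur is the same in the isopropyl member and the 3-cyanophenyl member. Each starts from a seven-membered ring of six carbons and one sulfur, and the sulfur carries two oxygens. Going round the ring from S4, you meet the methylene carbon C2, then C1, C3, C5, C8 and the methylene carbon C7, which closes back onto S4. The ring holds two double bonds, C1-C3 and C5-C8. In both reactions two bonds break, C2-S4 and C7-S4, and the sulfur leaves with both its oxygens. No new bond joins atoms that were unconnected. C1-C3 and C5-C8 each drop to a single bond, while C2-C1, C3-C5 and C8-C7 each rise to a double bond.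

The one change is the group on C3. In the isopropyl member it is an isopropyl group, joined through its branching carbon. In the 3-cyanophenyl member it is a benzene ring joined through one ring carbon, with a cyano group meta to that carbon. C3 is on neither of the two bonds that break: it stands two bonds from C2 and three from C7. The products are sulfur dioxide and an open-chain triene running from C2 through C1, C3, C5 and C8 to C7, with the group still on C3.

No structure is optimised anew for either level: the geometries are those of B3LYP-D3(BJ)/def2-SVP; no lower barrier is named where the two lie within 1.0 kcal/mol; either member's barrier starts from the reactant at its lowest located minimum; the kind of energy and the medium stay the same throughout: electronic energy, in the gas phase.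

At B3LYP-D3(BJ)/def2-SVP the barrier is 21.4 kcal/mol for the isopropyl member and 20.2 kcal/mol for the 3-cyanophenyl member: the 3-cyanophenyl member has the lower one, by 1.2 kcal/mol.

For the isopropyl member the barrier at ωB97M-V/def2-TZVP is 38.5 kcal/mol, for the 3-cyanophenyl member it is 37.3 kcal/mol; between the two lies a gap of 1.2 kcal/mol, the 3-cyanophenyl member being the lower.

Between B3LYP-D3(BJ)/def2-SVP and ωB97M-V/def2-TZVP the two barriers move by +17.1 kcal/mol (the isopropyl member) and +17.1 kcal/mol (the 3-cyanophenyl member); the gap, the 3-cyanophenyl member's barrier less the isopropyl member's, stays at -1.2 kcal/mol: no move, to the tenth.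

Over 128 counted pairs, made of 92 reactions of this class, 17.0 kcal/mol is the median size of a barrier's move and 0.4 kcal/mol that of a gap's; eight of ten gaps move by 0.6 kcal/mol or less; of the 67 pairs whose gap is called at B3LYP-D3(BJ)/def2-SVP, the order is kept at ωB97M-V/def2-TZVP by 59, turned round by none and too close to call for 8; this pair is among those counted.

Where a further pair of the class comes in, the gap at B3LYP-D3(BJ)/def2-SVP stands for the gap at ωB97M-V/def2-TZVP, give or take 0.6 kcal/mol in eight cases of ten; the barriers themselves move at least twice as far: 17.0 kcal/mol in the median against 0.4 kcal/mol; how true either level is lies outside these numbers.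

Here the gap moves by 0.0 kcal/mol and so lies within the 0.6 kcal/mol that eight of ten keep; the order of the two holds, with the 3-cyanophenyl member the lower at B3LYP-D3(BJ)/def2-SVP as at ωB97M-V/def2-TZVP.

How often such an estimate holds was counted on some computed cases of the class; for further cases it may hold less often.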